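In `CS/[CH:3]=[CH:4]/[CH:9]=[CH2:2].COC(OC)[CH:5]=[O:1]>>COC(OC)[C@@H:5]1[CH2:2][CH:9]=[CH:4][C@H:3](SC)[O:1]1`, the methylthio group sits on C3, at one end of the four-carbon chain, and C2 at the other end is a bare methylene. The dimethoxymethyl group sits on C5, the carbonyl carbon, which is bonded to O1. Two bonds form, C2-C5 and C3-O1, and a six-membered ring closes. C9-C4 rises to a double bond, while C2-C9, C4-C3 and C5-O1 each drop to a single bond. As drawn, from left to right, this step is a hetero-Diels-Alder reaction of a diene with a heterodienophile. The transition state has the endo shape, with dimethoxymethyl as the reference group, and its reacting atoms form a ring of six atoms.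

How high is the barrier at this saddle point? Which kind of energy does the number belong to, and from which zero is it counted? What follows is electronic energy at ωB97M-V/def2-TZVP on geometries from B3LYP-D3(BJ)/def2-SVP in the gas phase, with each barrier counted from the separated molecules, wherever nothing else is named. On that convention the step has a barrier that comes to 17.5 kcal/mol in electronic energy above the separated molecules at ωB97M-V/def2-TZVP//B3LYP-D3(BJ)/def2-SVP in the gas phase.

Zero-point energy is the next term to enter, and the step then has a barrier that comes to 19.9 kcal/mol in electronic energy with zero-point energy above the separated molecules at ωB97M-V/def2-TZVP//B3LYP-D3(BJ)/def2-SVP in the gas phase. Enthalpy comes after it, with a barrier that comes to 18.7 kcal/mol in enthalpy above the separated molecules at ωB97M-V/def2-TZVP//B3LYP-D3(BJ)/def2-SVP in the gas phase. Free energy brings a barrier that comes to 34.0 kcal/mol in free energy (harmonic, 1 atm) above the separated molecules at ωB97M-V/def2-TZVP//B3LYP-D3(BJ)/def2-SVP in the gas phase. The treatment of low modes after Grimme gives each vibration an entropy between that of a harmonic oscillator and that of a free rotor, nearer the rotor the softer the vibration, and it keeps zero-point energy and enthalpy harmonic. With this treatment the step has a barrier that comes to 34.7 kcal/mol in free energy (low modes after Grimme, 1 atm) above the separated molecules at ωB97M-V/def2-TZVP//B3LYP-D3(BJ)/def2-SVP in the gas phase. The standard state remains. Its change gives a barrier that comes to 32.1 kcal/mol in free energy (harmonic, 1 M) above the separated molecules at ωB97M-V/def2-TZVP//B3LYP-D3(BJ)/def2-SVP in the gas phase. Applying both choices leaves a barrier that comes to 32.8 kcal/mol in free energy (low modes after Grimme, 1 M) above the separated molecules at ωB97M-V/def2-TZVP//B3LYP-D3(BJ)/def2-SVP in the gas phase.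

From where is the barrier counted? The reactant end of the path is a complex of the two partners, and this minimum is a starting point of its own. The same saddle point carries a barrier that comes to 22.9 kcal/mol in electronic energy above the complex of the two partners at ωB97M-V/def2-TZVP//B3LYP-D3(BJ)/def2-SVP in the gas phase. In the kind of energy just reached, the step has a barrier that comes to 25.3 kcal/mol in free energy (low modes after Grimme, 1 M) above the complex of the two partners at ωB97M-V/def2-TZVP//B3LYP-D3(BJ)/def2-SVP in the gas phase.

How far apart do the two zeros lie on the geometry calculation itself? Counted from the complex of the two partners the barrier in electronic energy at B3LYP-D3(BJ)/def2-SVP in the gas phase is 8.4 kcal/mol higher than counted from the separated molecules. The depth of the complex is no sharp number here: in a double-zeta basis close partners borrow each other's basis functions, and that lowers both the complex and the transition state by a few kcal/mol against the separated molecules.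

Where does the step lead? The step ends with a reaction energy of -21.5 kcal/mol in electronic energy between the minima at the two ends of the path at B3LYP-D3(BJ)/def2-SVP in the gas phase. The calculation also finds a reaction energy of -23.9 kcal/mol in electronic energy between the minima at the two ends of the path at ωB97M-V/def2-TZVP//B3LYP-D3(BJ)/def2-SVP in the gas phase.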